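Let us put the step on the board and read it: `C=C/[CH:5]=[N+:6](/C)[O-:2].C/[CH:7]=[CH:9]/C>>C=C[C@@H:5]1[N:6](C)[O:2][C@H:9](C)[C@H:7]1C`. C5 carries a vinyl group and one hydrogen, and it is double-bonded to N6. N6 carries a methyl group and O2, with the formal plus charge on N6 and the formal minus charge on O2. C7 and C9 are the two ends of the alkene, and each of them bears one methyl group and one hydrogen. We draw C5-C7 as it forms and O2-C9 as it forms. C5-N6 drops to a single bond, and C7-C9 drops to a single bond. The drawn product has a ring of five atoms.

As drawn, from left to right, this step is a 1,3-dipolar cycloaddition of a nitrone to an alkene.

What should we make of the barrier before we look at any energy? The forecaster reasoned that the vinyl group on C5 would make that carbon end a little less reactive. The forecaster judged the alkene to be unactivated. It expected the methyl groups on C7 and C9 to raise the barrier at both forming bonds. It reasoned that the barrier should sit somewhat above that of an ethylene-type partner. For the overall energy, the forecaster expected the two new single bonds to make the step clearly exothermic. It reasoned that the weak nitrogen-oxygen bond in the ring would cut into that gain. It thought that losing the vinyl conjugation at C5 would trim the gain a bit further.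

Now we turn to the calculation. The setting, unless another is named: electronic energy, ωB97M-V/def2-TZVP//B3LYP-D3(BJ)/def2-SVP, the gas phase, with a barrier measured from the separated molecules.

For the saddle point, the calculation gives a 17.2 kcal/mol barrier in electronic energy above the separated molecules at ωB97M-V/def2-TZVP//B3LYP-D3(BJ)/def2-SVP in the gas phase.

The blind forecast of 18.0 kcal/mol for the barrier in electronic energy above the separated molecules at ωB97M-V/def2-TZVP//B3LYP-D3(BJ)/def2-SVP in the gas phase came out 0.8 kcal/mol too high, which counts as a hit.

That is one number for this saddle point, and we can write others beside it. With zero-point energy included, we have an 18.7 kcal/mol barrier in electronic energy with zero-point energy above the separated molecules at ωB97M-V/def2-TZVP//B3LYP-D3(BJ)/def2-SVP in the gas phase. On the geometry level, the barrier, counted from the separated molecules, rises by 1.5 kcal/mol when electronic energy with zero-point energy takes the place of electronic energy at B3LYP-D3(BJ)/def2-SVP in the gas phase.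

The enthalpy of activation is the heat that must go in to take the separated molecules to the saddle point, with zero-point and thermal energy included. Here we write down a 17.9 kcal/mol barrier in enthalpy above the separated molecules at ωB97M-V/def2-TZVP//B3LYP-D3(BJ)/def2-SVP in the gas phase. The barrier, counted from the separated molecules, moves by 0.7 kcal/mol when enthalpy takes the place of electronic energy at B3LYP-D3(BJ)/def2-SVP in the gas phase: the two values count as about the same.

Free energy is the next column on the board. In the harmonic treatment we find a 31.3 kcal/mol barrier in free energy (harmonic, 1 atm) above the separated molecules at ωB97M-V/def2-TZVP//B3LYP-D3(BJ)/def2-SVP in the gas phase. The barrier, counted from the separated molecules, rises by 14.1 kcal/mol when free energy (harmonic, 1 atm) takes the place of electronic energy at B3LYP-D3(BJ)/def2-SVP in the gas phase.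

Treating the low modes after Grimme, we arrive at a 31.6 kcal/mol barrier in free energy (low modes after Grimme, 1 atm) above the separated molecules at ωB97M-V/def2-TZVP//B3LYP-D3(BJ)/def2-SVP in the gas phase. The barrier, counted from the separated molecules, rises by 14.4 kcal/mol when free energy (low modes after Grimme, 1 atm) takes the place of electronic energy at B3LYP-D3(BJ)/def2-SVP in the gas phase.

Then we change the standard state. The harmonic column now reads a 29.4 kcal/mol barrier in free energy (harmonic, 1 M) above the separated molecules at ωB97M-V/def2-TZVP//B3LYP-D3(BJ)/def2-SVP in the gas phase. The Grimme column now reads a 29.7 kcal/mol barrier in free energy (low modes after Grimme, 1 M) above the separated molecules at ωB97M-V/def2-TZVP//B3LYP-D3(BJ)/def2-SVP in the gas phase.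

We end on where the step leads, at `C=C[C@H]1[C@H](C)[C@@H](C)ON1C`.

We find a reaction energy that comes to -25.6 kcal/mol in electronic energy between the minima at the two ends of the path at ωB97M-V/def2-TZVP//B3LYP-D3(BJ)/def2-SVP in the gas phase.

We also find a reaction energy that comes to -17.4 kcal/mol in electronic energy between the minima at the two ends of the path at B3LYP-D3(BJ)/def2-SVP in the gas phase.

We then write a reaction energy that comes to -30.7 kcal/mol in electronic energy between the separate, relaxed molecules of the two sides at ωB97M-V/def2-TZVP//B3LYP-D3(BJ)/def2-SVP in the gas phase.

The blind forecast of -24.0 kcal/mol for the reaction energy in electronic energy between the separate, relaxed molecules of the two sides at ωB97M-V/def2-TZVP//B3LYP-D3(BJ)/def2-SVP in the gas phase came out 6.7 kcal/mol too high.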